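Before any number, what do the drawings themselves settle? The reaction as drawn is `O=C1CC[N+:3](=[CH2:1])[N-:8]1.CC(=O)OC[C:2]#[C:4]C>>CC(=O)OC[C:2]1=[C:4](C)[CH2:1][N:3]2CCC(=O)[N:8]21`. The dipole `O=C1CC[N+:3](=[CH2:1])[N-:8]1` is a five-membered ring with a carbonyl group in it. N3 is drawn as the cationic nitrogen and holds an exocyclic methylene, C1, by a double bond. N8 is drawn as the anionic nitrogen, stands inside the ring and has the carbonyl carbon as its neighbour. N3 and N8 are bonded to each other, so C1 and N8 are the two ends of a three-atom unit. The alkyne `CC(=O)OC[C:2]#[C:4]C` has two different substituents: C2 bears the acetoxymethyl group and C4 a methyl group.

Each end of the alkyne can meet either end of the dipole, and that leaves two ways to close a ring. On path 1, C1-C4 forms and N8-C2 forms, giving `CC(=O)OC[C:2]1=[C:4](C)[CH2:1][N:3]2CCC(=O)[N:8]12`. On path 2, C1-C2 forms and N8-C4 forms, giving `CC(=O)OC[C:2]1=[C:4](C)[N:8]2C(=O)CC[N:3]2[CH2:1]1`. Both products hold a second five-membered ring, fused to the first at the nitrogen-nitrogen bond. In the product of path 1 the acetoxymethyl group stands on the carbon bonded to N8; in the product of path 2 the methyl group stands there.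

Which of the two should have the lower barrier? The forecaster reasoned that the larger acetoxymethyl group would sit best beside the open methylene end C1. It reasoned that the small methyl group could stand more comfortably beside N8 and its carbonyl. The forecaster thought that a slight inductive pull of the ester arm on C2 would point the other way (probably a mistake, since that pull should make the far carbon, C4, the more electrophilic partner for N8), but it judged that such an effect through a saturated methylene would be weak. The forecaster expected that path 2 would have the lower barrier.

Unless the sentence names something else, read every energy as electronic energy at ωB97M-V/def2-TZVP on geometries from B3LYP-D3(BJ)/def2-SVP in the gas phase and every barrier as measured from the separated molecules. The blind forecast that path 2 would have the lower barrier does not hold: the barrier in electronic energy above the separated molecules at ωB97M-V/def2-TZVP//B3LYP-D3(BJ)/def2-SVP in the gas phase on path 1, 7.8 kcal/mol, and that on path 2, 7.6 kcal/mol, are about the same.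

The next thing to know is the shape of the two saddle points. By bond order is meant the Wiberg bond order in the IAO basis, by charge the IAO charge, at B3LYP-D3(BJ)/def2-SVP. The calculation finds 2.14 Å for C1-C4 and 2.34 Å for N8-C2 at the transition state of path 1. The optimised structure on the other path has 2.12 Å for C1-C2 and 2.38 Å for N8-C4 at the transition state of path 2. The transition state is early in both paths.

How wide is the gap between the two barriers? The barrier in electronic energy above the separated molecules at ωB97M-V/def2-TZVP//B3LYP-D3(BJ)/def2-SVP in the gas phase of path 2 and that of path 1 lie 0.2 kcal/mol apart, which counts as about the same. Path 2 and path 1 lie too close to name a winner.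

Where do the two saddle points differ, if anywhere? At the two dipole ends, the two paths are about the same in the charge on C1 and the charge on N8, all at the transition state. The alkyne carbons are the place to look next. One saddle point has C4 with a charge of -0.07 e at the transition state of path 1 and C2 with a charge of -0.04 e. Its counterpart has C2 with a charge of -0.14 e at the transition state of path 2 and C4 with a charge of 0.03 e.

What remains to be known is how the two products stand against the starting molecules. The reaction energy in electronic energy between the separate, relaxed molecules of the two sides at ωB97M-V/def2-TZVP//B3LYP-D3(BJ)/def2-SVP in the gas phase on path 1, -60.4 kcal/mol, is higher than that on path 2, -61.7 kcal/mol.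

A last question: what does the second functional of the calculation give for the same two barriers? The barrier in electronic energy above the separated molecules at B3LYP-D3(BJ)/def2-SVP in the gas phase on path 1, 2.0 kcal/mol, and that on path 2, 1.9 kcal/mol, are about the same.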